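At the reactant end of the path stands an open-chain species with a formal positive and a formal negative charge, and the reaction runs as `C/[CH:4]=[CH:6]/[CH-:7][N+:9](c1ccncc1)=[CH2:2]>>C[C@@H:4]1[CH2:2][N:9](c2ccncc2)[CH:7]=[CH:6]1`. The step drawn here, read from left to right, is a 1,5-electrocyclisation of a C-vinyl azomethine ylide. In the reactant, N9 carries the formal positive charge and a pyridine ring, attached through the carbon opposite the ring nitrogen. N9 is doubly bonded to C2, a methylene carbon with two hydrogens, and singly bonded to C7, which carries the formal negative charge. C7 is joined to C6, and C6 is doubly bonded to C4. C7 and C6 each carry one hydrogen, while C4 carries one hydrogen and the methyl group. The atoms C2, N9, C7, C6 and C4 thus make up a chain of five atoms whose two ends are unbonded.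

The product `C[C@H:4]1[CH:6]=[CH:7][N:9](c2ccncc2)[CH2:2]1` is a five-membered ring with the pyridine ring on its nitrogen and a methyl group on a ring carbon, and it has no formal charges. C2-C4 is the new bond that closes this ring. In the drawing, N9-C2 drops to a single bond, C6-C4 drops to a single bond, and C7-C6 rises to a double bond. The methyl group and the pyridine ring are drawn alike on both sides.

Bond orders are Wiberg bond orders in the IAO basis and charges are IAO charges. The setting, unless another is named: electronic energy, B3LYP-D3(BJ)/def2-SVP, the gas phase, with a barrier measured from the minimum at the reactant end of the path.

Where does the transition state lie? The transition state comes at 42% of the stretch of the path in which the bonds change. The bond to look at is C2-C4: 42% of the way along the stretch of the path in which the bonds change, the electronic energy at B3LYP-D3(BJ)/def2-SVP in the gas phase lies 7.8 kcal/mol above the minimum at the reactant end of the path; C2-C4 measures 2.53 Å (bond order 0.42).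

How high is the barrier? The calculation puts the climb at a barrier of 7.8 kcal/mol above the minimum at the reactant end of the path, in electronic energy at B3LYP-D3(BJ)/def2-SVP in the gas phase. Beside it stands a barrier of 7.4 kcal/mol above the minimum at the reactant end of the path, in electronic energy at ωB97M-V/def2-TZVP//B3LYP-D3(BJ)/def2-SVP in the gas phase.

How far has the bond change come at the transition state? Judged by how far the bond change has come at the transition state, 30% (under 40% early, over 60% late), the transition state is early; the per cent of the stretch says where it lies on the way, which is another measure.

Where along the stretch is the new bond C2-C4 half changed? C2-C4 is half changed at 55% of the stretch of the path in which the bonds change. The path has a single stage.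

Then C2-C4 is again the bond to look at: 96% of the way along the stretch of the path in which the bonds change, the electronic energy at B3LYP-D3(BJ)/def2-SVP in the gas phase lies 19.9 kcal/mol below the minimum at the reactant end of the path; C2-C4 measures 1.76 Å (bond order 0.93). At 96% of that stretch the path is not yet at its end: the energy there lies 26.0 kcal/mol above the minimum at the product end of the path. The calculation gives a reaction energy that comes to -45.9 kcal/mol between the minima at the two ends of the path, in electronic energy at B3LYP-D3(BJ)/def2-SVP in the gas phase.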